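Which bonds does the bicyclic lactone lose in the step below, which bonds appear in their place, and what stands at the reacting atoms?

The step as drawn is `COC(=O)[C:6]1=[CH:5][C@@H:8]2[C@@H](C=O)[C@H](C)[C@H:9]1[O:7][C:4]2=O>>COC(=O)[C:6]1=[CH:9][C@@H](C)[C@H](C=O)[CH:8]=[CH:5]1.O=[C:4]=[O:7]`.

As drawn, from left to right, this step is a retro-Diels-Alder loss of carbon dioxide from the bicyclic adduct of a 2-pyrone and an alkene.

Three groups stand on or next to the reacting atoms: the methyl ester on C6, a formyl group on the ring carbon bonded to C8, and a methyl group on the ring carbon bonded to C9. C5, C8 and C9 each carry one hydrogen. The reactant has C8 and C9 as its bridgeheads, and three bridges join them. The first is the C5-C6 double bond, with C5 bonded to C8 and C6 bonded to C9. The second is the pair of carbons bearing the formyl and methyl groups. The third is the lactone unit, in which C4 is bonded to C8, to O7 and to a carbonyl oxygen, while O7 is bonded to C9.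

The product side holds two separate molecules. One is carbon dioxide, made up of C4, O7 and the carbonyl oxygen of C4. The other is the six-membered carbocycle `COC(=O)[C:6]1=[CH:9][C@@H](C)[C@H](C=O)[CH:8]=[CH:5]1`, in which the ester group stands on an inner carbon of the diene C9, C6, C5, C8.

Two bonds break, C8-C4 and C9-O7. O7-C4 rises to a double bond. C8-C5 and C6-C9 each rise to a double bond, and C5-C6 drops to a single bond. The drawn product side has no bond between atoms that are unbonded in the reactant.

Each reaction energy is taken between the separate, relaxed molecules of the two sides; the energies are electronic, in the gas phase; only the level of the energy changes: the geometries are those of B3LYP-D3(BJ)/def2-SVP.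

The reaction energy of this step is -2.7 kcal/mol at B3LYP-D3(BJ)/def2-SVP, -9.3 kcal/mol at B3LYP-D3(BJ)/def2-TZVP: the reaction energy shifts by -6.6 kcal/mol.

For this class (384 counted steps), the median shift is -6.7 kcal/mol and eight of ten fall between -7.5 kcal/mol and -6.2 kcal/mol; among those counted, this step lies inside that span.

With a further step of this class in hand, take 6.7 kcal/mol off its reaction energy at B3LYP-D3(BJ)/def2-SVP to estimate the one at B3LYP-D3(BJ)/def2-TZVP, give or take 0.8 kcal/mol, as far as that span reaches from the median; it is the shift's spread that the margin measures: how near either level comes to the true value is another matter.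

Applied to this step, the rule turns -2.7 kcal/mol into -9.4 kcal/mol (less 6.7 kcal/mol), against -9.3 kcal/mol at B3LYP-D3(BJ)/def2-TZVP, 0.1 kcal/mol away, inside the margin.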